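`COC(=O)[C:8]1=[C:5](c2c(F)c(F)c(F)c(F)c2F)[C@H:4]2O[C@@H:7]1[CH:6]=[CH:9]2`

Start with the alkene carbons: C8 carries the methyl ester group and C5 carries a pentafluorophenyl ring. Next to them stand the two bridgehead carbons, C4 and C7, each with one hydrogen. These two are joined through the bridging oxygen and through the second alkene, C9 and C6. C4 is bonded to C5 and C9, while C7 is bonded to C8 and C6.

The step as drawn is `COC(=O)[C:8]1=[C:5](c2c(F)c(F)c(F)c(F)c2F)[C@H:4]2O[C@@H:7]1[CH:6]=[CH:9]2>>COC(=O)[C:8]#[C:5]c1c(F)c(F)c(F)c(F)c1F.o1[cH:4][cH:9][cH:6][cH:7]1`. As drawn, from left to right, this step is a retro-Diels-Alder loss of an alkyne from a 7-oxanorbornadiene to a furan. The two bonds that break are C4-C5 and C7-C8. On the right-hand side C5 and C8 are joined by a triple bond, and C4, C9, C6, C7 and the oxygen make up the furan ring.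

The forecaster expected one concerted stage through a single transition state, with no intermediate on the way. The forecaster reasoned that the twisted pentafluorophenyl ring would weaken the bond next to it, so C4-C5 should stretch ahead of C7-C8. The forecaster thought the ester group and the ring should both favour the split electronically. The forecaster reasoned that the climb should be comparatively easy because furan was a weak diene and the electron-poor groups should cheapen the breaking of the two bonds. The forecaster judged that the step should be somewhat uphill in electronic energy and that the transition state should therefore lie late, on the product side. The forecaster pictured both breaking bonds as already long at that point.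

Now to the calculation. Energies are given in electronic energy at B3LYP-D3(BJ)/def2-SVP in the gas phase, unless something else is named, and a barrier is counted from the minimum at the reactant end of the path. Bond orders are Wiberg bond orders in the IAO basis and charges are IAO charges.

Where does the transition state lie? The transition state lies at 47% of the stretch of the path in which the bonds change. The bonds to watch there are C4-C5 and C7-C8. At 47% of the stretch of the path in which the bonds change the electronic energy at B3LYP-D3(BJ)/def2-SVP in the gas phase is 35.4 kcal/mol above the minimum at the reactant end of the path, with C4-C5 at 2.38 Å (bond order 0.28), C7-C8 at 2.03 Å (0.43). The blind forecast that the transition state would be late holds: judged by how far the bond changes have come, the transition state is late.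

For the whole step the calculation gives a barrier in electronic energy above the minimum at the reactant end of the path at B3LYP-D3(BJ)/def2-SVP in the gas phase that comes to 35.4 kcal/mol. Beside it stands a barrier in electronic energy above the minimum at the reactant end of the path at ωB97M-V/def2-TZVP//B3LYP-D3(BJ)/def2-SVP in the gas phase that comes to 42.2 kcal/mol. As for the height of the climb, the blind forecast of 30.0 kcal/mol for the barrier in electronic energy above the minimum at the reactant end of the path at B3LYP-D3(BJ)/def2-SVP in the gas phase was 5.4 kcal/mol too low.

Turning to the sequence of the two bond changes: the blind forecast that C4-C5 would change before C7-C8 along the path has the numbers leaning in its favour: they put C4-C5 ahead, though not by enough on every measure for a firm call. The forecast that the path would run in one stage holds: the path runs in one stage.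

On the far side of the barrier, C4-C5 and C7-C8 are again the bonds to read. At 75% of the stretch of the path in which the bonds change the electronic energy at B3LYP-D3(BJ)/def2-SVP in the gas phase is 29.9 kcal/mol above the minimum at the reactant end of the path, with C4-C5 at 2.65 Å (bond order 0.08), C7-C8 at 2.42 Å (0.12). The point at 75% of that stretch is not the path's end: its energy stands 18.3 kcal/mol above the minimum at the product end of the path. The step carries an 11.6 kcal/mol reaction energy in electronic energy between the minima at the two ends of the path at B3LYP-D3(BJ)/def2-SVP in the gas phase.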